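Student: When someone quotes the barrier of this step, which number do they mean?

Tutor: Start with the ring of atoms in which the bonds change, and with the reaction as drawn: `O=[N+]([O-])c1ccc([C:6]#[N+:7][O-:2])cc1.CC(=O)[C:1]#[CH:9]>>CC(=O)[c:1]1[c:6](-c2ccc([N+](=O)[O-])cc2)[n:7][o:2][cH:9]1`. That ring has five atoms: C6, N7 and O2 from the nitrile oxide, C1 and C9 from the alkyne. As drawn, from left to right, this step is a 1,3-dipolar cycloaddition of a nitrile oxide to an alkyne. Two bonds form, C6-C1 and O2-C9. C6 carries the benzene ring with the nitro group, C1 carries the acetyl group, and C9 keeps its hydrogen.

This step has one saddle point, yet its height can be quoted in several ways. Which kind of energy is meant? From which starting point is the height counted? How far apart do the answers lie?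

Here the level is ωB97M-V/def2-TZVP//B3LYP-D3(BJ)/def2-SVP in the gas phase, energies are told in electronic energy and a barrier is measured from the separated molecules, save where something else is named. In that convention the calculation gives the step a 10.1 kcal/mol barrier at ωB97M-V/def2-TZVP//B3LYP-D3(BJ)/def2-SVP in the gas phase, in electronic energy, above the separated molecules.

Now go through the kinds of energy one at a time. Zero-point energy is the vibrational energy that a molecule keeps even in its lowest state. With that term included, the step shows a 10.8 kcal/mol barrier at ωB97M-V/def2-TZVP//B3LYP-D3(BJ)/def2-SVP in the gas phase, in electronic energy with zero-point energy, above the separated molecules. Going from electronic energy to electronic energy with zero-point energy at B3LYP-D3(BJ)/def2-SVP in the gas phase moves the barrier, counted from the separated molecules, by 0.7 kcal/mol: the two values count as about the same.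

Enthalpy brings a 10.5 kcal/mol barrier at ωB97M-V/def2-TZVP//B3LYP-D3(BJ)/def2-SVP in the gas phase, in enthalpy, above the separated molecules. Going from electronic energy to enthalpy at B3LYP-D3(BJ)/def2-SVP in the gas phase moves the barrier, counted from the separated molecules, by 0.4 kcal/mol: the two values count as about the same.

Free energy comes next, and it comes in four forms here. The first form gives the step a 22.5 kcal/mol barrier at ωB97M-V/def2-TZVP//B3LYP-D3(BJ)/def2-SVP in the gas phase, in free energy (harmonic, 1 atm), above the separated molecules. Going from electronic energy to free energy (harmonic, 1 atm) at B3LYP-D3(BJ)/def2-SVP in the gas phase raises the barrier, counted from the separated molecules, by 12.4 kcal/mol.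

The treatment of the low modes is the next choice, and with it the step shows a 23.7 kcal/mol barrier at ωB97M-V/def2-TZVP//B3LYP-D3(BJ)/def2-SVP in the gas phase, in free energy (low modes after Grimme, 1 atm), above the separated molecules. Going from electronic energy to free energy (low modes after Grimme, 1 atm) at B3LYP-D3(BJ)/def2-SVP in the gas phase raises the barrier, counted from the separated molecules, by 13.6 kcal/mol.

The standard state is the last choice. Moving to the other standard state yields a 20.6 kcal/mol barrier at ωB97M-V/def2-TZVP//B3LYP-D3(BJ)/def2-SVP in the gas phase, in free energy (harmonic, 1 M), above the separated molecules, and with the low modes treated as before it yields a 21.8 kcal/mol barrier at ωB97M-V/def2-TZVP//B3LYP-D3(BJ)/def2-SVP in the gas phase, in free energy (low modes after Grimme, 1 M), above the separated molecules.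

Every figure so far starts from the separated molecules. The other starting point is the complex that the two partners form. From there the calculation finds a 17.8 kcal/mol barrier at ωB97M-V/def2-TZVP//B3LYP-D3(BJ)/def2-SVP in the gas phase, in electronic energy, above the complex of the two partners. Counted from the complex of the two partners the barrier in electronic energy at B3LYP-D3(BJ)/def2-SVP in the gas phase is 10.2 kcal/mol higher than counted from the separated molecules. One caution: in a basis of this size each partner borrows the other's basis functions once the two are close, which lowers the complex and the transition state by a few kcal/mol against the separated molecules (basis-set superposition). In free energy the same starting point yields a 19.0 kcal/mol barrier at ωB97M-V/def2-TZVP//B3LYP-D3(BJ)/def2-SVP in the gas phase, in free energy (low modes after Grimme, 1 atm), above the complex of the two partners.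

And where does the step lead? The path closes with a -73.6 kcal/mol reaction energy at B3LYP-D3(BJ)/def2-SVP in the gas phase, in electronic energy, between the minima at the two ends of the path. The step has a -78.4 kcal/mol reaction energy at ωB97M-V/def2-TZVP//B3LYP-D3(BJ)/def2-SVP in the gas phase, in electronic energy, between the minima at the two ends of the path.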